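This case is best opened at the groups that stand on or beside the reacting atoms. In `[S-:3][N+:5]#[C:8]c1ccccc1`, a phenyl ring is bonded directly to C8, and C8 is joined by a triple bond to N5, which bears the formal positive charge. N5 in turn carries S3, which bears the formal negative charge and has no other neighbour. The reacting chain therefore runs from carbon through nitrogen to sulfur, with the phenyl ring at its carbon end. In `C[C:6]#[C:4]C(C)C`, the triple bond joins C4 and C6: C4 carries an isopropyl group and C6 a methyl group. Read as drawn, the reaction is `c1ccc([C:8]#[N+:5][S-:3])cc1.CC(C)[C:4]#[C:6]C>>CC(C)[c:4]1[s:3][n:5][c:8](-c2ccccc2)[c:6]1C`.

The step drawn here, read from left to right, is a 1,3-dipolar cycloaddition of a nitrile sulfide to an alkyne.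

The drawing fixes which atoms meet: C8 with C6, and S3 with C4. Two bonds form, C8-C6 and S3-C4, and they close a ring. In that ring the isopropyl group stands on C4, next to S3; the methyl group stands on C6; and the phenyl ring stands on C8, which lies between N5 and C6. C8-N5 and C6-C4, triple bonds on the left of the arrow, are ring bonds on the right. What the drawing leaves open is the energy of the passage between the two sides. Two conventions apply from here on. Unless something else is named, an energy here is an electronic energy at B3LYP-D3(BJ)/def2-SVP in the gas phase and a barrier is counted from the complex of the two partners. By bond order is meant the Wiberg bond order in the IAO basis.

Where does the transition state lie? The transition state lies at 23% of the stretch of the path in which the bonds change. How high does it stand? In the calculation the climb comes out as a barrier that comes to 18.8 kcal/mol in electronic energy above the complex of the two partners at B3LYP-D3(BJ)/def2-SVP in the gas phase. Beside it stands a barrier that comes to 21.1 kcal/mol in electronic energy above the complex of the two partners at ωB97M-V/def2-TZVP//B3LYP-D3(BJ)/def2-SVP in the gas phase. How far have the two forming bonds come at that transition state? Early or late is judged here by the bond orders: on average the two forming bonds have come 19% of their way at the transition state (early under 40%, late over 60%), which makes it early; the place on the way, in per cent of the stretch, is a second measure. Along the path the bonds change in one stage.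

For the stretch beyond the saddle point, the bonds to read are C8-C6 and S3-C4. 51% into the stretch of the path in which the bonds change, the electronic energy at B3LYP-D3(BJ)/def2-SVP in the gas phase stands at 1.3 kcal/mol above the complex of the two partners; C8-C6 is 1.83 Å long (bond order 0.76), S3-C4 is 2.46 Å long (0.65). The same labels, C8-C6 and S3-C4, are the ones to read once more. 97% into that stretch the energy stands at -50.7 kcal/mol; C8-C6 is 1.48 Å long (bond order 1.16), S3-C4 is 1.87 Å long (1.08). The path goes on beyond the point at 97% of that stretch: the energy there is still 14.8 kcal/mol above the minimum at the product end of the path. The step as a whole carries a reaction energy of -65.5 kcal/mol in electronic energy between the minima at the two ends of the path at B3LYP-D3(BJ)/def2-SVP in the gas phase. This step's reaction energy is better taken from ωB97M-V/def2-TZVP, which on the same geometries gives -74.3 kcal/mol.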